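`[CH3:1][OH:8].C[C:7](c1c(F)c(F)c(F)c(F)c1F)=[O:9]`

What does swapping the aryl group on C7 from pentafluorophenyl to 4-(methoxycarbonyl)phenyl do to this transfer of two hydrogens from methanol to a ketone?

Start with the drawing: `[CH3:1][OH:8].C[C:7](c1c(F)c(F)c(F)c(F)c1F)=[O:9]>>[CH2:1]=[O:8].C[C@H:7](c1c(F)c(F)c(F)c(F)c1F)[OH:9]`. C7 is the carbonyl carbon. It bears a methyl group, O9 by a double bond, and an aryl ring. In `C[C:7](=[O:9])c1c(F)c(F)c(F)c(F)c1F` that ring is pentafluorophenyl, and in `COC(=O)c1ccc([C:7](C)=[O:9])cc1` it is 4-(methoxycarbonyl)phenyl. The other partner, `[CH3:1][OH:8]`, is the same in both reactions: C1 carries H1, and O8 carries H8. H1-C7 and H8-O9 form, while H1-C1 and O8-H8 break. The one change therefore sits directly on C7, an atom that takes on a new bond.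

What might one foresee from this? The forecaster reasoned that the barrier would turn on how willingly C7 would accept hydride. The forecaster expected the para ester group to make C7 moderately more electrophilic. It also expected conjugation with that ring to stabilise the ketone. The five fluorine atoms should leave C7 considerably more electron-poor. The forecaster reasoned that the two ortho fluorines would twist the ring out of the carbonyl plane and remove much of the ketone's conjugation. The forecaster concluded that the pentafluorophenyl member would have the lower barrier, and it guessed a size for the gap.

Energies are given in electronic energy at ωB97M-V/def2-TZVP//B3LYP-D3(BJ)/def2-SVP in the gas phase, unless something else is named, and a barrier is counted from the separated molecules. On the order of the two members, the blind forecast that the pentafluorophenyl member would have the lower barrier holds: the barrier in electronic energy above the separated molecules at ωB97M-V/def2-TZVP//B3LYP-D3(BJ)/def2-SVP in the gas phase for the 4-(methoxycarbonyl)phenyl member, 33.6 kcal/mol, is higher than that for the pentafluorophenyl member, 32.2 kcal/mol. The blind forecast of 3.0 kcal/mol for the gap by which the pentafluorophenyl member would lie below the other, both barriers taken in electronic energy above the separated molecules at ωB97M-V/def2-TZVP//B3LYP-D3(BJ)/def2-SVP in the gas phase, came out 1.6 kcal/mol too large, which counts as a hit. Read from one member to the other, the barrier in electronic energy above the separated molecules at ωB97M-V/def2-TZVP//B3LYP-D3(BJ)/def2-SVP in the gas phase of the 4-(methoxycarbonyl)phenyl member lies 1.4 kcal/mol above that of the pentafluorophenyl member.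

Now let us look inside the transition states. By bond order is meant the Wiberg bond order in the IAO basis, by charge the IAO charge, at B3LYP-D3(BJ)/def2-SVP. The group stands on C7. The pair to ask about next is H1-C1 and H1-C7, the two bonds that share H1. H1-C1 and H1-C7 are about equally far along at the transition state of the pentafluorophenyl member, and at the transition state of the 4-(methoxycarbonyl)phenyl member, H1-C1 and H1-C7 are about equally far along.

Then take H8, which travels between O8 and O9. At the transition state of the pentafluorophenyl member, H8-O9 and O8-H8 are about equally far along, and at the transition state of the 4-(methoxycarbonyl)phenyl member, H8-O9 and O8-H8 are about equally far along.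

Setting one hydrogen's transfer beside the other's, O8-H8 and H1-C7 are about equally far along at the transition state of the pentafluorophenyl member. And where does each saddle point stand on the path? The transition state is central in both members. Looking at the bonds and atoms overall, the two members are about the same in the mean share of their change in bond order that the four forming and breaking bonds have made, the charge on H1, the charge on C1, the charge on O8, the charge on H8, the charge on C7, the charge on O9 and the synchronicity, all at the transition state.

The step ends at `C=O` with the alcohol `C[C@@H](O)c1c(F)c(F)c(F)c(F)c1F` or `COC(=O)c1ccc([C@H](C)O)cc1`. The reaction energy in electronic energy between the separate, relaxed molecules of the two sides at ωB97M-V/def2-TZVP//B3LYP-D3(BJ)/def2-SVP in the gas phase for the 4-(methoxycarbonyl)phenyl member, 9.3 kcal/mol, is higher than that for the pentafluorophenyl member, 4.5 kcal/mol.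

One further comparison of the two barriers remains: the barrier in electronic energy above the separated molecules at B3LYP-D3(BJ)/def2-SVP in the gas phase for the 4-(methoxycarbonyl)phenyl member, 25.0 kcal/mol, is higher than that for the pentafluorophenyl member, 23.5 kcal/mol.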